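Which bonds have to be made and broken in `CC(C)[C:7]#[N+:5][O-:8].CS[C:9]#[C:1]C>>CS[c:9]1[o:8][n:5][c:7](C(C)C)[c:1]1C`?

The step drawn here, read from left to right, is a 1,3-dipolar cycloaddition of a nitrile oxide to an alkyne.

Two bonds form, C7-C1 and O8-C9, and no bond is drawn as breaking. C7-N5 is a triple bond in the nitrile oxide and C1-C9 is a triple bond in the alkyne; in the product neither of them is triple.

What do the two molecules carry at their reacting atoms? In the nitrile oxide `CC(C)[C:7]#[N+:5][O-:8]`, C7 bears an isopropyl group, N5 bears the formal positive charge and O8 the formal negative charge. In the alkyne `C[C:1]#[C:9]SC`, C9 bears a methylsulfanyl group and C1 a methyl group.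

Which end meets which? The carbon end of the nitrile oxide, C7, bonds to C1, the alkyne carbon with the methyl group. The oxygen end, O8, bonds to C9, the alkyne carbon with the sulfur.

What stands at the end? The product `CS[c:9]1[o:8][n:5][c:7](C(C)C)[c:1]1C` is a ring of five atoms: O8, N5, C7, C1 and C9. Neither formal charge remains in it.

Every barrier is taken from the separated molecules; every structure stays as optimised in the gas phase; a solvent model changes the energy alone; all barriers rest on electronic energies from B3LYP-D3(BJ)/def2-SVP.

From the gas phase to a conductor-like polarizable continuum model of toluene this step's barrier goes from 11.6 kcal/mol to 12.9 kcal/mol; the shift with the change of medium is +1.3 kcal/mol.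

Looking at all 285 counted steps of this class, the barrier shifts by a median of +1.1 kcal/mol, in eight of ten steps by +0.6 kcal/mol to +1.6 kcal/mol; this step belongs to those counted and lies within that span.

Where a further step of this class comes in, the barrier in the gas phase plus 1.1 kcal/mol serves as the estimate of the one in the conductor-like model of toluene, the margin being 0.5 kcal/mol, the span's greatest distance from the median; the margin is on the shift alone, not on how true the continuum model is.

Taking this step as the case, 11.6 kcal/mol plus 1.1 kcal/mol is 12.7 kcal/mol; computed in the conductor-like model of toluene, the barrier is 12.9 kcal/mol, so that 0.2 kcal/mol lies between the two, inside the margin; with nothing added the gap would be 1.3 kcal/mol.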